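Let us start with what stands on the board: `C/[CH:9]=[CH:4]\[CH:3]=[O:8].CCO[CH:6]=[CH2:5]>>CCO[C@@H:6]1[O:8][CH:3]=[CH:4][C@H:9](C)[CH2:5]1`. An ethoxy group sits on C6 of the alkene, and C5 at the other end is a bare methylene. On the other molecule, a methyl group sits on C9, and O8 is the carbonyl oxygen on C3. Two new bonds are drawn, C9-C5 and O8-C6, and the product as drawn holds a ring of six atoms: O8, C3, C4, C9, C5 and C6. C3-O8 drops to a single bond, C4-C3 rises to a double bond, C9-C4 drops to a single bond and C5-C6 drops to a single bond. The step drawn here, read from left to right, is a hetero-Diels-Alder reaction of a heterodiene with an alkene.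

The saddle point and the minima on both sides were optimised at B3LYP-D3(BJ)/def2-SVP, and every other level here is a single point on those geometries. What does each of those levels do to the barrier? How high is the barrier at each one? And what is the reaction energy at each?

Unless something else is named, barriers are counted from the separated molecules and given in electronic energy, in the gas phase, at B3LYP-D3(BJ)/def2-SVP. We take the shifts first, one functional after another, and we begin with the basis set kept. In electronic energy in the gas phase, the change from B3LYP-D3(BJ)/def2-SVP to B3LYP/def2-SVP//B3LYP-D3(BJ)/def2-SVP raises the barrier, counted from the separated molecules, by 7.6 kcal/mol. Now we keep the functional and write another basis set. In electronic energy in the gas phase, the change from B3LYP-D3(BJ)/def2-SVP to B3LYP-D3(BJ)/6-31G(d)//B3LYP-D3(BJ)/def2-SVP moves the barrier, counted from the separated molecules, by 0.2 kcal/mol: the two values count as about the same. Next we turn to a new functional, on the basis set of the geometry's level. In electronic energy in the gas phase, the change from B3LYP-D3(BJ)/def2-SVP to ωB97X-D/def2-SVP//B3LYP-D3(BJ)/def2-SVP raises the barrier, counted from the separated molecules, by 3.9 kcal/mol. The same functional now takes another basis set. In electronic energy in the gas phase, the change from B3LYP-D3(BJ)/def2-SVP to ωB97X-D/6-311+G(d,p)//B3LYP-D3(BJ)/def2-SVP raises the barrier, counted from the separated molecules, by 5.4 kcal/mol. One level remains, with its own functional and its own basis set. In electronic energy in the gas phase, the change from B3LYP-D3(BJ)/def2-SVP to ωB97M-V/def2-TZVP//B3LYP-D3(BJ)/def2-SVP raises the barrier, counted from the separated molecules, by 6.4 kcal/mol.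

Now the barriers themselves, in the same order, with the geometry's level at the head. The calculation gives a barrier that comes to 13.8 kcal/mol above the separated molecules, in electronic energy at B3LYP-D3(BJ)/def2-SVP in the gas phase. The first single point has a barrier that comes to 21.4 kcal/mol above the separated molecules, in electronic energy at B3LYP/def2-SVP//B3LYP-D3(BJ)/def2-SVP in the gas phase. Then comes a barrier that comes to 13.6 kcal/mol above the separated molecules, in electronic energy at B3LYP-D3(BJ)/6-31G(d)//B3LYP-D3(BJ)/def2-SVP in the gas phase. The next single point has a barrier that comes to 17.7 kcal/mol above the separated molecules, in electronic energy at ωB97X-D/def2-SVP//B3LYP-D3(BJ)/def2-SVP in the gas phase. After that we have a barrier that comes to 19.2 kcal/mol above the separated molecules, in electronic energy at ωB97X-D/6-311+G(d,p)//B3LYP-D3(BJ)/def2-SVP in the gas phase. The list closes with a barrier that comes to 20.2 kcal/mol above the separated molecules, in electronic energy at ωB97M-V/def2-TZVP//B3LYP-D3(BJ)/def2-SVP in the gas phase.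

The reaction energies come in that same order of levels. We start from a reaction energy that comes to -32.3 kcal/mol between the separate, relaxed molecules of the two sides, in electronic energy at B3LYP-D3(BJ)/def2-SVP in the gas phase. The first single point has a reaction energy that comes to -25.6 kcal/mol between the separate, relaxed molecules of the two sides, in electronic energy at B3LYP/def2-SVP//B3LYP-D3(BJ)/def2-SVP in the gas phase. Then comes a reaction energy that comes to -32.1 kcal/mol between the separate, relaxed molecules of the two sides, in electronic energy at B3LYP-D3(BJ)/6-31G(d)//B3LYP-D3(BJ)/def2-SVP in the gas phase. The next single point has a reaction energy that comes to -37.8 kcal/mol between the separate, relaxed molecules of the two sides, in electronic energy at ωB97X-D/def2-SVP//B3LYP-D3(BJ)/def2-SVP in the gas phase. After that we have a reaction energy that comes to -32.0 kcal/mol between the separate, relaxed molecules of the two sides, in electronic energy at ωB97X-D/6-311+G(d,p)//B3LYP-D3(BJ)/def2-SVP in the gas phase. The list closes with a reaction energy that comes to -33.2 kcal/mol between the separate, relaxed molecules of the two sides, in electronic energy at ωB97M-V/def2-TZVP//B3LYP-D3(BJ)/def2-SVP in the gas phase.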